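Student: What becomes of these two molecules across this step, atom by atom?

Tutor: Start from the drawing: `C1C[N+:6]([O-:3])=[CH:2]C1.FC(F)[C:7](C(F)(F)F)=[O:9]>>FC(F)[C@@:7]1(C(F)(F)F)[O:3][N:6]2CCC[C@@H:2]2[O:9]1`. As drawn, from left to right, this step is a 1,3-dipolar cycloaddition of a nitrone to a carbonyl group.

On the left stands the nitrone, a five-membered ring of one nitrogen and four carbons. Its reacting carbon, C2, carries one hydrogen and a double bond to N6. The nitrogen N6 carries a positive formal charge, and O3, the oxygen on it, carries a negative one.

Beside it stands a ketone. Its carbonyl carbon, C7, has a double bond to O9 and bears a difluoromethyl group and a trifluoromethyl group. The fluorines therefore sit one carbon away from the reacting carbon, two on one side and three on the other.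

The right side of the arrow holds a single molecule, and two bonds are new in it. The oxygen O3 gains a partner at the carbonyl carbon: O3-C7 forms. The carbonyl oxygen O9 gains a partner at the nitrone carbon: C2-O9 forms. In the same step, C2-N6 drops to a single bond, and O9-C7 drops to a single bond. The formal charges on N6 and O3 are gone.

The product has two five-membered rings sharing one bond. The new ring runs C7, O3, N6, C2, O9 and back to C7. Both C2 and C7 are stereocentres as drawn.

In this class two molecules become one; a single level serves throughout, B3LYP-D3(BJ)/def2-SVP in the gas phase, for geometries and harmonic frequencies too; for both reaction energies the reactant side's energy is taken off the product side's: a difference between the separate, relaxed molecules of the two sides; 298.15 K, every species an ideal gas at 1 atm. This step's reaction energy: -28.7 kcal/mol in electronic energy, -10.3 kcal/mol in free energy; the correction is +18.4 kcal/mol. The entropy term alone comes to +15.8 kcal/mol: the product is one molecule where two moved and turned freely, and that motion is now vibration; the rest of the correction, +2.6 kcal/mol, is zero-point energy and thermal enthalpy. Leaving the class aside and counting all 22,021 computed steps in which two molecules become one, none larger than 28 non-hydrogen atoms, the corrections have their median at +18.1 kcal/mol; +16.1 kcal/mol to +19.7 kcal/mol holds four in five; so a step of no known class is estimated by its electronic reaction energy plus 18.1 kcal/mol, with 2.0 kcal/mol as the margin. That count is mostly of cycloadditions, though, and a whole class of any kind can lie outside its margin, often at about 15 kcal/mol. Among 36 counted steps of this class the median correction is +18.1 kcal/mol; +17.3 kcal/mol to +18.7 kcal/mol holds four in five; the step told here stands inside that range. The class's rule gives a further step's reaction energy in free energy as its electronic reaction energy plus 18.1 kcal/mol, give or take 0.8 kcal/mol (how far that range reaches from its median); neither margin says how accurate a reaction energy is at this level: each measures the spread of the correction. This step by the coarser rule: -10.6 kcal/mol, against -10.3 kcal/mol from the calculation, a gap of 0.3 kcal/mol, inside that rule's margin of 2.0 kcal/mol. The class's rule yields -28.7 kcal/mol plus 18.1 kcal/mol, that is -10.6 kcal/mol, and leaves 0.3 kcal/mol to the computed -10.3 kcal/mol: inside the class's margin of 0.8 kcal/mol; on this step neither rule is the closer.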